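I start where the forecaster started. The forecaster thought first of a hydrogen hopping from one ring atom to its neighbour. I write the step down: `Oc1c[cH:1][n:5][nH]1>>O[c+]1c[c-:1][nH:5][nH]1`. The reactant is `Oc1c[cH:1][n:5][nH]1`, a five-membered ring with a hydroxyl group on one carbon. H1 sits on C1. N5 is the ring atom next to C1 and bears no hydrogen as drawn. In the product, `O[c+]1c[c-:1][nH:5][nH]1`, N5 bears the former H1, C1 has a formal negative charge, and the carbon that holds the hydroxyl group has a formal positive charge.

Two bonds change. C1-H1 breaks. N5-H1 forms. C1, N5 and H1 are the reacting atoms, so the transition state holds a ring of three atoms. I commit to that and move on.

Now the forecaster's reasoning. The forecaster pictured H1 bridging C1 and N5 in that small ring. It reasoned that the bond from carbon to hydrogen is strong and directional. It reasoned that this bond would have to stretch before the lone pair on N5 could engage the hydrogen. The stabilization of the ring should, in the forecaster's view, be given up on the way, but that view is mistaken, as the ring stays aromatic. The forecaster judged that the hydroxyl group and the neighbouring nitrogen with its own hydrogen would offer some help by spreading the positive charge. To the forecaster the product was a carbene-like species that would lie above the reactant in energy. From that it inferred that the transition state should look like the product. The old bond was expected to be stretched well beyond its resting length, and the new bond was expected to be on its way to closing. For the barrier the forecaster expected a value in the range it thought typical of hydrogen shifts between neighbouring atoms that make ylides.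

Next I turn to the calculation, geometry before anything else. At the start it gives C1-H1 measuring 1.09 Å at the reactant end of the path. The saddle point shows N5-H1 at 1.21 Å and C1-H1 at 1.36 Å at the transition state. At the other end it gives N5-H1 measuring 1.01 Å at the product end of the path. As for the course of the path, the path runs in one stage.

How far have the bonds changed at the saddle point? A convention is needed here: charges are IAO charges and bond orders are Wiberg bond orders in the IAO basis. The calculation gives N5-H1 with a bond order of 0.48 at the transition state and C1-H1 with a bond order of 0.40. Counted as progress, on average the two forming and breaking bonds stand at 56% of their change in bond order.

What about the charges on the three atoms? I take the carbon to begin with. The calculation puts -0.05 e on C1 at the reactant end of the path and then -0.22 e on C1 at the transition state. For the hydrogen it gives 0.15 e on H1 at the reactant end of the path and 0.28 e on H1 at the transition state. For the nitrogen it gives -0.25 e on N5 at the reactant end of the path and -0.24 e on N5 at the transition state.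

Now the energies, and a word on how they are counted: what follows is electronic energy at B3LYP-D3(BJ)/def2-SVP in the gas phase wherever nothing else is named, with each barrier counted from the minimum at the reactant end of the path. The calculation gives a barrier of 79.0 kcal/mol in electronic energy above the minimum at the reactant end of the path at B3LYP-D3(BJ)/def2-SVP in the gas phase. For the whole step it gives a reaction energy of 47.8 kcal/mol in electronic energy between the minima at the two ends of the path at B3LYP-D3(BJ)/def2-SVP in the gas phase.

I go through the guesses one by one. On the forming bond: the blind forecast of 1.30 Å for N5-H1 at the transition state came out 0.09 Å too long, which counts as a hit. On the breaking bond: the forecast of 1.35 Å for C1-H1 came out 0.01 Å too short, which counts as a hit. On the look of the saddle point: the blind forecast that the transition state would be late does not hold: the transition state is central. On the height of the climb: the blind forecast of 68.0 kcal/mol for the barrier in electronic energy above the minimum at the reactant end of the path at B3LYP-D3(BJ)/def2-SVP in the gas phase came out 11.0 kcal/mol too low.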